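What is the barrier of the step below, and which numbers can stand for it?

The step as drawn is `CO[C:4](=[O:5])[N-:2][N+:1]#[C:3]c1cccc(C#N)c1>>CO[c:4]1[o:5][c:3](-c2cccc(C#N)c2)[n:1][n:2]1`. On the left, N2 bears a formal minus charge and is bonded to N1 and to C4. C4 is the carbon of the methoxycarbonyl group: it holds the carbonyl oxygen O5 and a methoxy oxygen. N1 bears a formal plus charge and is triple-bonded to C3. C3 carries a benzene ring, and that ring has a cyano group in the meta position. On the right, C3 and O5 are bonded to each other, and C3-O5 is the bond that forms. The drawn product holds a five-membered ring made of two nitrogens, two carbons and one oxygen. As drawn, from left to right, this step is a ring closure of an N-acyl nitrile imine to a 1,3,4-oxadiazole. The ring closes through the carbonyl oxygen of the alkoxycarbonyl group on nitrogen, not through that group's alkoxy oxygen.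

How high does the saddle point stand over the reactant? How does that height move from one kind of energy to the next? From which point is it counted, and where does the step end?

The level is ωB97M-V/def2-TZVP//B3LYP-D3(BJ)/def2-SVP in the gas phase and the energies are given in electronic energy, unless something else is named; a barrier is counted from the reactant at its lowest located minimum. Start from the bare electronic energy, where the calculation gives a barrier of 6.3 kcal/mol in electronic energy above the reactant at its lowest located minimum at ωB97M-V/def2-TZVP//B3LYP-D3(BJ)/def2-SVP in the gas phase. With zero-point energy included, the step shows a barrier of 6.0 kcal/mol in electronic energy with zero-point energy above the reactant at its lowest located minimum at ωB97M-V/def2-TZVP//B3LYP-D3(BJ)/def2-SVP in the gas phase. The enthalpy brings a barrier of 5.3 kcal/mol in enthalpy above the reactant at its lowest located minimum at ωB97M-V/def2-TZVP//B3LYP-D3(BJ)/def2-SVP in the gas phase.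

The next quantity is the one that enters the rate of a step: the gap between the saddle point and the reactant state with the thermal motion of both counted. For this quantity the computed value is a barrier of 7.5 kcal/mol in free energy (harmonic, 1 atm) above the reactant at its lowest located minimum at ωB97M-V/def2-TZVP//B3LYP-D3(BJ)/def2-SVP in the gas phase. Treating the low modes after Grimme yields a barrier of 7.0 kcal/mol in free energy (low modes after Grimme, 1 atm) above the reactant at its lowest located minimum at ωB97M-V/def2-TZVP//B3LYP-D3(BJ)/def2-SVP in the gas phase. The last setting is the standard state. On the molar standard state, the harmonic treatment gives a barrier of 7.5 kcal/mol in free energy (harmonic, 1 M) above the reactant at its lowest located minimum at ωB97M-V/def2-TZVP//B3LYP-D3(BJ)/def2-SVP in the gas phase. The treatment after Grimme gives a barrier of 7.0 kcal/mol in free energy (low modes after Grimme, 1 M) above the reactant at its lowest located minimum at ωB97M-V/def2-TZVP//B3LYP-D3(BJ)/def2-SVP in the gas phase.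

These numbers belong to one saddle point and share one zero. The path has a minimum of its own at its reactant end, and that minimum is a second starting point. Counted from there, the step has a barrier of 6.9 kcal/mol in electronic energy above the minimum at the reactant end of the path at ωB97M-V/def2-TZVP//B3LYP-D3(BJ)/def2-SVP in the gas phase.

Where does the step lead? The step has a -34.7 kcal/mol reaction energy in electronic energy between the minima at the two ends of the path at ωB97M-V/def2-TZVP//B3LYP-D3(BJ)/def2-SVP in the gas phase. The geometry level gives a -25.5 kcal/mol reaction energy in electronic energy between the minima at the two ends of the path at B3LYP-D3(BJ)/def2-SVP in the gas phase.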